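`CC[C:9]#[N+:6][N-:2]C.CC[C:4](C)=[CH2:3]`

At the reactant end of the path there are two separate molecules, and no bond joins them. In one, C9 carries an ethyl group and is drawn with a triple bond to N6, which bears the positive formal charge; N6 is bonded to N2, which bears the negative formal charge and a methyl group. In the other, C4 carries an ethyl group and a methyl group and is drawn with a double bond to C3, a methylene end. Neither molecule contains a ring. The reaction as drawn is `CC[C:9]#[N+:6][N-:2]C.CC[C:4](C)=[CH2:3]>>CC[C:9]1=[N:6][N:2](C)[CH2:3][C@:4]1(C)CC`.

As drawn, from left to right, this step is a 1,3-dipolar cycloaddition of a nitrile imine to an alkene.

Reading across the arrow, C9 and N2 are the two ends of the three-atom unit C9, N6, N2, while C3 and C4 are the two atoms of the double bond. The drawing joins C9 to the substituted carbon C4 and N2 to the methylene end C3. Two bonds form, C9-C4 and N2-C3, and C4-C3 drops to a single bond. C9-N6, drawn triple on the left, is drawn double on the right. The product holds a ring of five atoms. In it, N6 and N2 carry no formal charge, and C4 is bonded to four different groups: C9, C3, the methyl group and the ethyl group.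

What the structures leave open is the energy of the step and the place of its saddle point along the path. Two conventions hold from here on. Unless something else is named, an energy here is an electronic energy at B3LYP-D3(BJ)/def2-SVP in the gas phase, and a barrier is counted from the complex of the two partners. By bond order is meant the Wiberg bond order in the IAO basis.

How far apart do C9 and C4 stand on the climb, and N2 and C3? At 3% of the stretch of the path in which the bonds change the electronic energy at B3LYP-D3(BJ)/def2-SVP in the gas phase is 6.4 kcal/mol above the complex of the two partners, with C9-C4 at 2.70 Å (bond order 0.05), N2-C3 at 2.73 Å (0.06).

How high is the summit of the climb? The calculation finds a barrier in electronic energy above the complex of the two partners at B3LYP-D3(BJ)/def2-SVP in the gas phase that comes to 10.5 kcal/mol. Beside it stands a barrier in electronic energy above the complex of the two partners at ωB97M-V/def2-TZVP//B3LYP-D3(BJ)/def2-SVP in the gas phase that comes to 12.4 kcal/mol.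

Where on the way does that summit stand? The transition state lies at 36% of the stretch of the path in which the bonds change.

And how far have the two forming bonds moved in bond order at that point? At the transition state the two forming bonds stand, on average, at 24% of their change in bond order; under 40% counts as early and over 60% as late, so it is early; the per cent of the stretch measures something else, the place on the way. The path runs in one stage.

How far have C9-C4 and N2-C3 come on the product side of the saddle point? At 76% of the stretch of the path in which the bonds change the electronic energy at B3LYP-D3(BJ)/def2-SVP in the gas phase is 13.5 kcal/mol below the complex of the two partners, with C9-C4 at 1.85 Å (bond order 0.78), N2-C3 at 1.92 Å (0.75). The path goes on beyond the point at 76% of that stretch: the energy there is still 44.7 kcal/mol above the minimum at the product end of the path. The step has a reaction energy in electronic energy between the minima at the two ends of the path at B3LYP-D3(BJ)/def2-SVP in the gas phase that comes to -58.2 kcal/mol.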